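The bonds that have to be made in `COC(=O)C[C:7]#[N+:5][S-:3].FC(F)[C:8]#[CH:9]>>COC(=O)C[c:7]1[n:5][s:3][c:8](C(F)F)[cH:9]1` are C7-C9 and S3-C8, and no bond between two labelled atoms has to be broken. The step drawn here, read from left to right, is a 1,3-dipolar cycloaddition of a nitrile sulfide to an alkyne. The nitrile sulfide `COC(=O)C[C:7]#[N+:5][S-:3]` is built on the chain C7, N5, S3, with a triple bond between C7 and N5, a formal positive charge on N5 and a formal negative charge on S3. C7 carries a methylene group, which is bound to the carbonyl carbon of a methyl ester. The alkyne `[CH:9]#[C:8]C(F)F` has its triple bond between C8 and C9. C9 is the terminal carbon and bears one hydrogen, while C8 bears a difluoromethyl group. The product `COC(=O)C[c:7]1[cH:9][c:8](C(F)F)[s:3][n:5]1` is an isothiazole, a five-membered ring of C7, N5, S3, C8 and C9, in which N5 and S3 carry no formal charge. The new bond C7-C9 joins the nitrile sulfide carbon to the terminal alkyne carbon. The new bond S3-C8 joins sulfur to the alkyne carbon with the difluoromethyl group. C7-N5 and C9-C8, drawn as triple bonds on the reactant side, are ring bonds on the product side. The energies are electronic, in the gas phase; each reaction energy is taken between the separate, relaxed molecules of the two sides; only the level of the energy changes: the geometries are those of B3LYP-D3(BJ)/def2-SVP. This step's reaction energy reads -87.2 kcal/mol at B3LYP-D3(BJ)/def2-SVP and -84.0 kcal/mol at B3LYP-D3(BJ)/def2-TZVP; that is a shift of +3.2 kcal/mol. For this class (396 counted steps), the same change of level shifts the reaction energy by +3.0 kcal/mol in the median, by +1.8 kcal/mol to +4.3 kcal/mol in eight of ten; among those counted, this step lies inside that span. On a further step of the class, the reaction energy at B3LYP-D3(BJ)/def2-TZVP is estimated as the one at B3LYP-D3(BJ)/def2-SVP plus 3.0 kcal/mol; the margin is 1.3 kcal/mol, that span's farthest reach from its median; what the margin covers is the shift's spread among the counted steps, not the error of either level. For this step the rule yields -87.2 kcal/mol plus 3.0 kcal/mol, that is -84.2 kcal/mol, where B3LYP-D3(BJ)/def2-TZVP gives -84.0 kcal/mol; 0.2 kcal/mol apart, inside the margin.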